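In the reactant `N[N:5](N)[CH2:7][CH2:9][CH:8]=O` the central nitrogen N5 carries two amino groups and the methylene carbon C7. C7 is bonded to a second methylene carbon, C9, and C9 bears the formyl carbon C8. In the products `[CH2:9]=[CH2:7]` and `N[N:5](N)[CH:8]=O` the two methylene carbons stand alone as an alkene, and the formyl group sits on N5. Between the two pictures N5-C8 forms, C9-C8 breaks and C7-N5 breaks, while C7-C9 rises to a double bond. The reacting atoms N5, C7, C9 and C8 form a ring of four atoms at the transition state.

The forecaster reasoned that a four-centre arrangement of this kind has no favourable orbital match, so it expected a very high barrier. It thought that the lone pair on N5 could attack C8, and that the two amino groups would raise the energy of that lone pair and weaken C7-N5. The forecaster judged that these features would soften the barrier only somewhat. The forecaster pictured the formyl group bridging between C9 and N5, with N5-C8 expected to be fairly short because the lone pair would be available without waiting for C9-C8. It expected C9-C8 to be clearly stretched. By change in bond order the forecaster concluded that C9-C8 would be slightly further along than N5-C8.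

The RGD1 data set reports no path followed from this saddle point at a DFT level; it assigned the saddle point to this reaction with a trained classifier. The saddle point and the energies are the set's: electronic energies at B3LYP-D3/TZVP in the gas phase, each side as the set optimised it, each molecule on its own. Ours, at B3LYP-D3(BJ)/def2-SVP on the set's geometries, are the bond orders (Wiberg, IAO basis) and the IAO charges.

The optimised saddle point has lengths of 1.59 Å for N5-C8 and 1.99 Å for C9-C8 and 1.97 Å for C7-N5 at the transition state. For the new bond to nitrogen, the forecast of 1.60 Å for N5-C8 was 0.01 Å too long, which counts as a hit. The forecast of 2.05 Å for C9-C8 was 0.06 Å too long, which counts as a hit. How far has each bond come? In shares of the change in bond order, N5-C8 has made 64% of its change in bond order, and C9-C8 has made 56% of its change in bond order. The third bond of the ring is C7-N5: C7-N5 has made 56% of its change in bond order. The two breaking bonds can be set side by side: the bond order of C9-C8 at the transition state, 0.45, and that of C7-N5, 0.43, are about the same. The alkene in the making shows a C7-C9 bond order of 1.34 at the transition state. On the comparison of the formyl carbon's two bonds, the blind forecast that C9-C8 would be further along than N5-C8 at the transition state has the numbers leaning against it: they put N5-C8 ahead, though not by enough on every measure for a firm call. Over the whole ring the three forming and breaking bonds have made 59% of their change in bond order on average at the transition state, and the saddle point is central.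

How high does this ring lie? The calculation finds a barrier of 54.6 kcal/mol above the reactant. As for the height, the blind forecast of 88.0 kcal/mol for the barrier was 33.4 kcal/mol too high. The two sides differ by a reaction energy that comes to 10.0 kcal/mol. The way back from ethylene and the formyl compound has a 44.6 kcal/mol reverse barrier above the separate products.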